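Let us start with the groups on and next to the reacting atoms, and for that you need the drawing: `FC(F)(F)[C:3]1=[C:5](C(F)(F)F)[C@@:4]2(c3ccco3)O[C@@H:6]1[CH:8]=[CH:9]2>>FC(F)(F)[c:3]1[c:5](C(F)(F)F)[c:4](-c2ccco2)o[cH:6]1.[CH:9]#[CH:8]`. The step drawn here, read from left to right, is a retro-Diels-Alder loss of an alkyne from a 7-oxanorbornadiene to a furan.

What sits at C4? A furyl group, joined through the carbon next to its own oxygen, then the bridging oxygen, C5 and C9. And at C6? One hydrogen, the same bridging oxygen, C3 and C8. Beside these two bridgeheads stand C3 and C5, joined by a double bond, and each of them carries a trifluoromethyl group. C8 and C9 share the other double bond of the ring system, and each of them carries one hydrogen.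

What is the molecule on the left, then? Its carbon skeleton is a six-membered ring with an oxygen bridge across it. On the right you find two molecules. One is the furan `FC(F)(F)[c:3]1[cH:6]o[c:4](-c2ccco2)[c:5]1C(F)(F)F`, whose new ring of five atoms holds one oxygen and four carbons, and which has the furyl group on C4 and hydrogen on C6. The other is acetylene, `[CH:9]#[CH:8]`, made of C8 and C9 with their hydrogens.

Which bonds are new on the product side? None joins two atoms that were apart in the reactant. Which are gone? C4-C9 and C6-C8 break. Inside the furan ring, C4-C5 rises to a double bond, C3-C6 rises to a double bond, and C5-C3 drops to a single bond. C8-C9 is drawn double in the reactant and triple in acetylene.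

The energies are electronic, in the gas phase; by reaction energy is meant the difference between the separate, relaxed molecules of the two sides; one set of geometries, optimised at B3LYP-D3(BJ)/def2-SVP, serves both levels. This step's reaction energy is 11.1 kcal/mol at B3LYP-D3(BJ)/def2-SVP and 5.9 kcal/mol at B3LYP-D3(BJ)/def2-TZVP; that is a shift of -5.2 kcal/mol. Over 242 counted steps of this class, the shift has a median of -4.5 kcal/mol, eight of ten from -6.1 kcal/mol to -3.8 kcal/mol; this step is among those counted and lies inside that span. Given a further step of the class, the estimate of the reaction energy at B3LYP-D3(BJ)/def2-TZVP is the value at B3LYP-D3(BJ)/def2-SVP less 4.5 kcal/mol, with a margin of 1.6 kcal/mol, as far as that span reaches from the median; that margin is on the change of level alone. On this step: 11.1 kcal/mol less 4.5 kcal/mol gives 6.6 kcal/mol; the calculation at B3LYP-D3(BJ)/def2-TZVP has 5.9 kcal/mol, a gap of 0.7 kcal/mol, inside the margin. B3LYP-D3(BJ)/def2-TZVP puts this step's reaction energy too low: on the same geometries ωB97M-V/def2-TZVP gives +14.0 kcal/mol.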